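`FC(F)(F)[C:2]([CH:7]=[CH2:4])=[CH2:5].c1cncc(C[CH:3]=[O:6])c1`

You have two bonds to make in this step, C5-C3 and C4-O6, and here they are in the reaction as drawn: `FC(F)(F)[C:2]([CH:7]=[CH2:4])=[CH2:5].c1cncc(C[CH:3]=[O:6])c1>>FC(F)(F)[C:2]1=[CH:7][CH2:4][O:6][C@H:3](Cc2cccnc2)[CH2:5]1`. What else has to change? Read the drawing. C3-O6 drops to a single bond. C5-C2 and C7-C4 each drop to a single bond, and C2-C7 rises to a double bond. Does any bond break outright? None does in the drawing; every atom stays joined to its old neighbours. C2 carries the trifluoromethyl group throughout, C3 keeps its hydrogen and its side chain with the pyridine ring, and in the product C2, C7, C4, O6, C3 and C5 make up one ring of six atoms. As drawn, from left to right, this step is a hetero-Diels-Alder reaction of a diene with a heterodienophile.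

Where was the geometry found? The saddle point and the minima on both sides were optimised at B3LYP-D3(BJ)/def2-SVP, and every other level you meet today is a single point on those geometries. At that saddle point the reacting atoms form a ring of six atoms, and the shape is exo. Now the open questions. How high is the barrier at each level? How far apart do the levels put it, and which way does each one shift it? One convention for all that comes: unless the sentence names something else, read every energy as electronic energy at B3LYP-D3(BJ)/def2-SVP in the gas phase and every barrier as measured from the separated molecules.

Start at home: the calculation gives the step a 17.4 kcal/mol barrier above the separated molecules, in electronic energy at B3LYP-D3(BJ)/def2-SVP in the gas phase. Keep the basis set and change the name of the functional part, and you meet a 26.7 kcal/mol barrier above the separated molecules, in electronic energy at B3LYP/def2-SVP//B3LYP-D3(BJ)/def2-SVP in the gas phase. Change the basis set alone, and you read a 21.4 kcal/mol barrier above the separated molecules, in electronic energy at B3LYP-D3(BJ)/def2-TZVP//B3LYP-D3(BJ)/def2-SVP in the gas phase. A level with its own functional and its own basis set comes to a 22.7 kcal/mol barrier above the separated molecules, in electronic energy at M06-2X/6-311+G(d,p)//B3LYP-D3(BJ)/def2-SVP in the gas phase. That leaves one pair of levels sharing a functional. On the basis set of the geometry the step has a 15.7 kcal/mol barrier above the separated molecules, in electronic energy at PBE0-D3(BJ)/def2-SVP//B3LYP-D3(BJ)/def2-SVP in the gas phase. On the other basis set you find an 18.5 kcal/mol barrier above the separated molecules, in electronic energy at PBE0-D3(BJ)/def2-TZVP//B3LYP-D3(BJ)/def2-SVP in the gas phase.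

Now the reaction energies, level by level in the same order. You start with a reaction energy that comes to -32.1 kcal/mol between the separate, relaxed molecules of the two sides, in electronic energy at B3LYP-D3(BJ)/def2-SVP in the gas phase. Next stand a reaction energy that comes to -25.4 kcal/mol between the separate, relaxed molecules of the two sides, in electronic energy at B3LYP/def2-SVP//B3LYP-D3(BJ)/def2-SVP in the gas phase and a reaction energy that comes to -25.1 kcal/mol between the separate, relaxed molecules of the two sides, in electronic energy at B3LYP-D3(BJ)/def2-TZVP//B3LYP-D3(BJ)/def2-SVP in the gas phase. Then comes a reaction energy that comes to -33.0 kcal/mol between the separate, relaxed molecules of the two sides, in electronic energy at M06-2X/6-311+G(d,p)//B3LYP-D3(BJ)/def2-SVP in the gas phase. The last pair is a reaction energy that comes to -40.7 kcal/mol between the separate, relaxed molecules of the two sides, in electronic energy at PBE0-D3(BJ)/def2-SVP//B3LYP-D3(BJ)/def2-SVP in the gas phase and a reaction energy that comes to -35.4 kcal/mol between the separate, relaxed molecules of the two sides, in electronic energy at PBE0-D3(BJ)/def2-TZVP//B3LYP-D3(BJ)/def2-SVP in the gas phase.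

Back to the barriers: how does each level stand against the geometry's own? Take the neighbour on the shared basis set: set against B3LYP-D3(BJ)/def2-SVP, B3LYP/def2-SVP//B3LYP-D3(BJ)/def2-SVP raises the barrier, counted from the separated molecules, by 9.3 kcal/mol; both barriers are in electronic energy in the gas phase. Then the change of basis set: set against B3LYP-D3(BJ)/def2-SVP, B3LYP-D3(BJ)/def2-TZVP//B3LYP-D3(BJ)/def2-SVP raises the barrier, counted from the separated molecules, by 4.0 kcal/mol; both barriers are in electronic energy in the gas phase. Then the level with its own functional and basis set: set against B3LYP-D3(BJ)/def2-SVP, M06-2X/6-311+G(d,p)//B3LYP-D3(BJ)/def2-SVP raises the barrier, counted from the separated molecules, by 5.3 kcal/mol; both barriers are in electronic energy in the gas phase. And the last pair, one at a time: set against B3LYP-D3(BJ)/def2-SVP, PBE0-D3(BJ)/def2-SVP//B3LYP-D3(BJ)/def2-SVP lowers the barrier, counted from the separated molecules, by 1.7 kcal/mol; both barriers are in electronic energy in the gas phase. Set against B3LYP-D3(BJ)/def2-SVP, PBE0-D3(BJ)/def2-TZVP//B3LYP-D3(BJ)/def2-SVP raises the barrier, counted from the separated molecules, by 1.1 kcal/mol; both barriers are in electronic energy in the gas phase.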